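`C[N-:7][N+:2]#[C:1]C(F)(F)F.CC/[CH:8]=[CH:6]/C`

Let us start with the bonds. Two new bonds have to form: C1-C8 and N7-C6. No bond is broken outright. Now look at the two molecules that bring these atoms. One is `C[N-:7][N+:2]#[C:1]C(F)(F)F`: C1 carries the trifluoromethyl group and is drawn with a triple bond to N2, N2 carries a formal positive charge, and N7 carries a methyl group and a formal negative charge. The other is the alkene `CC/[CH:8]=[CH:6]/C`, with an ethyl group on C8 and a methyl group on C6. The product is `CC[C@@H:8]1[C:1](C(F)(F)F)=[N:2][N:7](C)[C@H:6]1C`.

What do the drawn structures tell you about the old bonds? C1-N2 drops to a double bond, and C8-C6 drops to a single bond. Count the ring in the product as drawn: C1, N2, N7, C6 and C8, five atoms. The reacting atoms at the transition state likewise form a ring of five.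

That leaves you with questions the drawings cannot answer. How high is the barrier? Where on the path does the transition state lie? Do the two new bonds form side by side, or one after the other?

Two conventions before we walk the path. In what comes next, by bond order is meant the Wiberg bond order in the IAO basis. And for the energies: unless something else is named, an energy here is an electronic energy at B3LYP-D3(BJ)/def2-SVP in the gas phase, and a barrier is counted from the complex of the two partners.

How high is the climb, then? The calculation finds an 8.3 kcal/mol barrier in electronic energy above the complex of the two partners at B3LYP-D3(BJ)/def2-SVP in the gas phase. With the same geometries, the second method gives an 11.0 kcal/mol barrier in electronic energy above the complex of the two partners at ωB97M-V/def2-TZVP//B3LYP-D3(BJ)/def2-SVP in the gas phase.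

Where does the top of that climb sit? Here the transition state comes at 25% of the stretch of the path in which the bonds change.

Now move on past the top and look at both new contacts side by side. Ask yourself how close C1 has come to C8, how close N7 has come to C6, and what bond order each pair has. In the middle region, at 49% of the stretch of the path in which the bonds change the electronic energy at B3LYP-D3(BJ)/def2-SVP in the gas phase is 0.9 kcal/mol below the complex of the two partners, with C1-C8 at 1.79 Å (bond order 0.73), N7-C6 at 2.42 Å (0.41).

Keep your eye on the same two pairs of atoms, and on the energy, as you go on to the product end. There, at 99% of that stretch the energy is -43.0 kcal/mol, with C1-C8 at 1.53 Å (bond order 0.97), N7-C6 at 1.65 Å (0.87).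

You can put a mark on each bond separately. For the carbon-carbon contact, C1-C8 reaches half of its change at 38% of the stretch of the path in which the bonds change. For the nitrogen-carbon contact, N7-C6 reaches half of its change at 57% of that stretch.

So what about the sequence of the two new bonds? Along the path C1-C8 changes before N7-C6.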